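Which bonds change in `O=C1CC[N+:8](=[CH2:6])[N-:7]1.COC(=O)O[CH:5]=[CH2:9]>>COC(=O)O[C@H:5]1[CH2:6][N:8]2CCC(=O)[N:7]2[CH2:9]1`, and how large is the barrier of this step? As drawn, from left to right, this step is a 1,3-dipolar cycloaddition of an azomethine imine to an alkene. Two bonds have to be made, C6-C5 and N7-C9, and none has to be broken outright. C6-N8 drops to a single bond. C5-C9 drops to a single bond. The dipole `[CH2:6]=[N+:8]1CCC(=O)[N-:7]1` is a five-membered ring with N7 and N8 side by side. N7 carries a formal negative charge and is joined to the carbonyl carbon of the ring. N8 carries a formal positive charge, is joined to a ring methylene group, and has a double bond to the exocyclic methylene carbon C6. The alkene `[CH2:9]=[CH:5]OC(=O)OC` has two reacting carbons: C5 bears a hydrogen and the methoxycarbonyloxy group, and C9 is its terminal methylene carbon. In the product `COC(=O)O[C@H:5]1[CH2:6][N:8]2CCC(=O)[N:7]2[CH2:9]1`, a new five-membered ring joins C5, C6, N8, N7 and C9; it shares both nitrogens with the old ring, and neither nitrogen has a formal charge. Both barriers are electronic energies in the gas phase, counted from the separated molecules, on geometries from B3LYP-D3(BJ)/def2-SVP. The barrier of this step: 14.0 kcal/mol at B3LYP/def2-SVP; 5.2 kcal/mol at B3LYP-D3(BJ)/def2-SVP; the move, -8.8 kcal/mol. The moves of 339 steps computed alike in its class have the median -9.6 kcal/mol; the middle eight tenths reach from -10.8 kcal/mol to -8.3 kcal/mol: this step lies inside that span. For a next step computed alike, put the B3LYP-D3(BJ)/def2-SVP barrier at the B3LYP/def2-SVP barrier plus the class's median, allowance 1.3 kcal/mol: no fewer than eight of ten counted steps lay within the allowance. 8.8 kcal/mol is this step's miss with nothing added, 0.8 kcal/mol its miss with the median added (14.0 kcal/mol gives 4.4 kcal/mol, against 5.2 kcal/mol at B3LYP-D3(BJ)/def2-SVP); the second is within the allowance. This step belongs to the 339 steps counted.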